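Look at what sits on the reacting atoms in `CS[C:8]([O:7][CH2:1][C:3](C1CC1)=[CH2:6])=[S:5]>>CS[C:8](=[O:7])[S:5][CH2:6][C:3](C1CC1)=[CH2:1]`. C8 carries a methylthio group, the sulfur S5 and the oxygen O7. O7 is joined to the methylene carbon C1, and C1 is joined to C3. C3 bears a cyclopropyl ring and the terminal methylene carbon C6.

As drawn, from left to right, this step is a concerted [3,3] rearrangement of an O-allylic thiono compound to the S-allylic thiolo compound.

What must change? S5-C6 forms and O7-C1 breaks. C8-O7 rises to a double bond, and S5-C8 drops to a single bond. C1-C3 rises to a double bond, and C3-C6 drops to a single bond. At the transition state the reacting atoms form a ring of six atoms, and that ring is a boat.

What would you expect from these structures alone? The forecaster expected O7-C1 to change ahead of S5-C6, because that bond should be polarized toward oxygen. It reasoned, mistakenly, that C8 could stabilize positive character developing at C1; in fact it is the adjacent C3-C6 double bond that can do so. The forecaster reasoned that a carbonyl formed from a thiocarbonyl should make the step exothermic. It concluded that this exothermic step and a polar transition state would place the saddle early. The forecaster pictured the path in one stage. It expected the boat to suffer eclipsing and flagpole interactions that a chair avoids. It reasoned that the barrier should sit above a typical chair value for this family.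

Now follow the path from the reactant end. The level is B3LYP-D3(BJ)/def2-SVP in the gas phase and the energies are given in electronic energy, unless something else is named; a barrier is counted from the minimum at the reactant end of the path. Bond orders are Wiberg bond orders in the IAO basis.

Where does the transition state lie? The transition state comes at 37% of the stretch of the path in which the bonds change. Watch S5-C6 and O7-C1 at that point: at 37% of the stretch of the path in which the bonds change the electronic energy at B3LYP-D3(BJ)/def2-SVP in the gas phase is 25.9 kcal/mol above the minimum at the reactant end of the path, with S5-C6 at 2.61 Å (bond order 0.29), O7-C1 at 1.93 Å (0.40). On its place along the way, the blind forecast that the transition state would be early does not hold: the two forming and breaking bonds have made 42% of their change in bond order at the transition state, on average: by that measure (under 40% early, over 60% late) it is central; where it lies on the way, in per cent of the stretch, is another measure.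

How high is the climb? The calculation gives a 31.5 kcal/mol barrier in electronic energy above the minimum at the reactant end of the path at ωB97M-V/def2-TZVP//B3LYP-D3(BJ)/def2-SVP in the gas phase. Beside it stands a 25.9 kcal/mol barrier in electronic energy above the minimum at the reactant end of the path at B3LYP-D3(BJ)/def2-SVP in the gas phase. The blind forecast of 27.0 kcal/mol for the barrier in electronic energy above the minimum at the reactant end of the path at B3LYP-D3(BJ)/def2-SVP in the gas phase came out 1.1 kcal/mol too high, which counts as a hit.

Do the two bonds change together or one after the other? The blind forecast that O7-C1 would change before S5-C6 along the path holds: along the path S5-C6 lags behind O7-C1. In the calculation, O7-C1 reaches half of its change at 34% of the stretch of the path in which the bonds change, and S5-C6 reaches half of its change at 52% of that stretch.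

How many stages does the path have? The blind forecast that the path would run in one stage holds: the path runs in one stage.

Then turn to S5-C6 and O7-C1 once more: at 77% of the stretch of the path in which the bonds change the electronic energy at B3LYP-D3(BJ)/def2-SVP in the gas phase is 14.3 kcal/mol above the minimum at the reactant end of the path, with S5-C6 at 2.22 Å (bond order 0.74), O7-C1 at 2.34 Å (0.07).

The point at 77% of that stretch is not the path's end: its energy stands 23.8 kcal/mol above the minimum at the product end of the path. The step comes with a -9.5 kcal/mol reaction energy in electronic energy between the minima at the two ends of the path at B3LYP-D3(BJ)/def2-SVP in the gas phase.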